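What can be read off before anything is assumed? The step as drawn is `[cH:2]1[cH:8][cH:11][n:10][n:5][cH:3]1.CS[C:1](C)=[CH2:6]>>CS[C@@:1]1(C)[C@@H:3]2[CH:2]=[CH:8][C@@H:11]([N:10]=[N:5]2)[CH2:6]1`. C1 carries a methyl group and a methylthio group, and C6 is a methylene end. C3 and C11 are ring carbons of `[cH:2]1[cH:8][cH:11][n:10][n:5][cH:3]1`; C3 is bonded to N5 and C11 to N10. Which bonds have to change? C11-C6 and C3-C1 form as new bonds, C6-C1 drops to a single bond, and C2-C8 and N10-N5 each rise to a double bond. In the product, N10 and N5 bridge C3 and C11.

As drawn, from left to right, this step is a Diels-Alder reaction of an azine with an alkene or allene.

What would this cost? The forecaster reasoned that the ring would give up its aromatic stabilization and the alkene its double bond. The two new carbon-carbon single bonds should repay that. The forecaster thought the azo bridge and the substituted C1 inside the cage would eat into the gain. It concluded that the step would still release energy overall. The forecaster assumed that bending the ring would be the main cost at the saddle point. The forecaster argued that the sulfur-bearing alkene should help.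

Before any figure means something, the yardstick has to be fixed: the level is ωB97M-V/def2-TZVP//B3LYP-D3(BJ)/def2-SVP in the gas phase, the energies are given in electronic energy and a barrier is counted from the separated molecules, unless something else is named. How high does the saddle point stand? The calculation gives a 30.0 kcal/mol barrier above the separated molecules, in electronic energy at ωB97M-V/def2-TZVP//B3LYP-D3(BJ)/def2-SVP in the gas phase. The blind forecast of 27.0 kcal/mol for the barrier in electronic energy above the separated molecules at ωB97M-V/def2-TZVP//B3LYP-D3(BJ)/def2-SVP in the gas phase proved 3.0 kcal/mol too low.

Is bare electronic energy enough? Zero-point motion brings a 31.2 kcal/mol barrier above the separated molecules, in electronic energy with zero-point energy at ωB97M-V/def2-TZVP//B3LYP-D3(BJ)/def2-SVP in the gas phase. The enthalpy of activation is the heat content of the saddle point minus that of the starting molecules, with zero-point and thermal energy included. For this quantity the step has a 30.5 kcal/mol barrier above the separated molecules, in enthalpy at ωB97M-V/def2-TZVP//B3LYP-D3(BJ)/def2-SVP in the gas phase. And the free energy? The harmonic treatment comes to a 44.2 kcal/mol barrier above the separated molecules, in free energy (harmonic, 1 atm) at ωB97M-V/def2-TZVP//B3LYP-D3(BJ)/def2-SVP in the gas phase. The low modes after Grimme bring a 44.5 kcal/mol barrier above the separated molecules, in free energy (low modes after Grimme, 1 atm) at ωB97M-V/def2-TZVP//B3LYP-D3(BJ)/def2-SVP in the gas phase. Does the standard state matter? The harmonic figure then reads as a 42.3 kcal/mol barrier above the separated molecules, in free energy (harmonic, 1 M) at ωB97M-V/def2-TZVP//B3LYP-D3(BJ)/def2-SVP in the gas phase. With the low modes treated after Grimme, the step has a 42.6 kcal/mol barrier above the separated molecules, in free energy (low modes after Grimme, 1 M) at ωB97M-V/def2-TZVP//B3LYP-D3(BJ)/def2-SVP in the gas phase.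

From where should the count start? The two partners also form a complex, and from that minimum the calculation has a 35.7 kcal/mol barrier above the complex of the two partners, in electronic energy at ωB97M-V/def2-TZVP//B3LYP-D3(BJ)/def2-SVP in the gas phase. The free energy from the same complex comes to a 38.8 kcal/mol barrier above the complex of the two partners, in free energy (harmonic, 1 M) at ωB97M-V/def2-TZVP//B3LYP-D3(BJ)/def2-SVP in the gas phase. How far apart do the two zeros lie? Counted from the complex of the two partners the barrier in electronic energy at B3LYP-D3(BJ)/def2-SVP in the gas phase is 8.3 kcal/mol higher than counted from the separated molecules. One caution: in a basis of this size each partner borrows the other's basis functions once the two are close, which lowers the complex and the transition state by a few kcal/mol against the separated molecules (basis-set superposition).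

Where does the step lead? The two sides have a reaction energy of -7.9 kcal/mol between the separate, relaxed molecules of the two sides, in electronic energy at ωB97M-V/def2-TZVP//B3LYP-D3(BJ)/def2-SVP in the gas phase. The blind forecast of -13.0 kcal/mol for the reaction energy in electronic energy between the separate, relaxed molecules of the two sides at ωB97M-V/def2-TZVP//B3LYP-D3(BJ)/def2-SVP in the gas phase proved 5.1 kcal/mol too low. The path has a reaction energy of -2.2 kcal/mol between the minima at the two ends of the path, in electronic energy at ωB97M-V/def2-TZVP//B3LYP-D3(BJ)/def2-SVP in the gas phase. The same path also has a reaction energy of 4.1 kcal/mol between the minima at the two ends of the path, in electronic energy at B3LYP-D3(BJ)/def2-SVP in the gas phase.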